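Which bonds have to be made and broken in `C[C:7]1=[CH:8][CH:6]=[C:5](c2ccoc2)[CH2:11][CH2:13]1.[CH2:3]=[CH2:12]>>C[c:7]1[cH:8][cH:6][c:5](-c2ccoc2)[cH:11][cH:13]1.[CH3:3][CH3:12]`? As drawn, from left to right, this step is a transfer of two hydrogens from a dihydroarene to an alkene, drawn as one step. You make H11-C3 and H13-C12, and you break H11-C11 and C13-H13. What are the two molecules? One is a six-membered carbon ring with double bonds C7-C8 and C6-C5, joined through the single bond C8-C6. C11 and C13 are its two neighbouring methylene carbons: C11 carries H11 and a second hydrogen, and C13 carries H13 and a second hydrogen. What stands next to them? C11 is bonded to C5, which bears a furan ring, attached through a furan carbon that is not bonded to the oxygen. C13 is bonded to C7, which bears a methyl group. The other molecule is ethene, with the double bond C3-C12 and only hydrogens on both carbons. And what is new in the products? C3-C12 drops to a single bond in ethane, where C3 holds the former H11 and C12 holds the former H13. The six-membered ring is now a benzene ring, in which C11 and C13 each bear one hydrogen, and C11-C13, C11-C5, C13-C7 and C8-C6 gain double-bond character. Counted from the separated molecules: electronic energies, gas phase, geometries from B3LYP-D3(BJ)/def2-SVP throughout. -5.9 kcal/mol: by so much this step's barrier moves from B3LYP/def2-SVP, 29.9 kcal/mol, to B3LYP-D3(BJ)/def2-SVP, 24.0 kcal/mol. Eight of ten of the 50 steps of its class computed alike show a move between -11.0 kcal/mol and -5.0 kcal/mol, with a median of -8.2 kcal/mol: this step lies inside that span. What carries over to a next step computed alike is the barrier at B3LYP/def2-SVP plus the class's median, with an allowance of 3.2 kcal/mol, as an estimate of the barrier at B3LYP-D3(BJ)/def2-SVP: the sum lay that near in eight of ten or more of the steps counted. On this step itself the barrier at B3LYP/def2-SVP lies 5.9 kcal/mol from the one at B3LYP-D3(BJ)/def2-SVP; the median added brings it to 21.7 kcal/mol, 2.3 kcal/mol away: within the allowance. This step does not belong to the 50 steps counted. B3LYP-D3(BJ)/def2-SVP puts this step's barrier too low: on the same geometries ωB97M-V/def2-TZVP gives 34.5 kcal/mol.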